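Look at the step as drawn, and at the groups that sit on its reacting atoms: `COC(=O)c1ccc(/[N:1]=[C:9](\C)[O:2][C:8](C)=O)cc1>>COC(=O)c1ccc([N:1]([C:9](C)=[O:2])[C:8](C)=O)cc1`. As drawn, from left to right, this step is a Mumm rearrangement.

What sits on N1 in the reactant? You find a benzene ring on it, and a double bond to C9. That benzene ring carries a methyl ester group in the para position to N1. And what does C9 carry? It has three partners: N1, a methyl group and O2, the last by a single bond. O2 is a bridging oxygen, with C9 on one side and C8 on the other. What, then, is C8? It is the carbonyl carbon of an acetyl group, bearing a methyl group and a doubly bonded oxygen of its own. So you have two carbons with a methyl group each, C9 and C8, and as drawn C8 alone has a carbonyl oxygen.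

Which bonds change? Count them: one bond forms and one breaks. N1-C8 forms, and O2-C8 breaks in the same step. N1 and O2 are both bonded to C9, so the acetyl group passes from one neighbour of C9 to the other. C9-O2 rises to a double bond, and C9-N1 drops to a single bond. The benzene ring and the methyl ester group keep the bonds they have in the reactant.

And what is new in the product? N1 now bears three carbons, the ring carbon, C9 and C8, and C9 has become the carbonyl carbon of a second acetyl group on N1, with O2 as its carbonyl oxygen.

Gas phase, electronic energies, barriers from the reactant at its lowest located minimum; the geometries come from B3LYP-D3(BJ)/def2-SVP. Between B3LYP-D3(BJ)/def2-SVP and B3LYP-D3(BJ)/def2-TZVP this step's barrier moves by +0.1 kcal/mol: from 17.8 kcal/mol to 17.9 kcal/mol. For that change the class's median is 0.0 kcal/mol over 39 steps computed alike; eight of ten lie between -0.5 kcal/mol and +0.5 kcal/mol; this step lies inside that span. The class's median move, 0.0 kcal/mol, is small: what counts on a next step of this class computed alike is the allowance: the barrier at B3LYP-D3(BJ)/def2-SVP with the median added came within 0.5 kcal/mol of the barrier at B3LYP-D3(BJ)/def2-TZVP in eight of ten or more of these steps. Held against this step: the sum, 17.8 kcal/mol, lies 0.1 kcal/mol from the barrier at B3LYP-D3(BJ)/def2-TZVP, 17.9 kcal/mol: inside the allowance.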